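`N#CC[N:9]=[N+:3]=[N-:4].COC[CH:6]=[CH2:2]`

Notes to self on what "the barrier" of this cycloaddition means. The bonds change in a ring of five atoms at the transition state: N9, N3 and N4 from the azide `N#CCN=[N+]=[N-]`, C2 and C6 from the alkene `C=CCOC`. With labels the step is `N#CC[N:9]=[N+:3]=[N-:4].COC[CH:6]=[CH2:2]>>COC[C@@H:6]1[N:4]=[N:3][N:9](CC#N)[CH2:2]1`. N9 carries the cyanomethyl group, and C6 carries the methoxymethyl group. Two bonds form: N9-C2 forms and N4-C6 forms. C2-C6 and N9-N3 each drop to a single bond, and the product `COC[C@H:6]1[CH2:2][N:9](CC#N)[N:3]=[N:4]1` keeps a double bond between N3 and N4.

Open questions before any number goes down. How high is the saddle point? Which kind of energy is being quoted? From where is the climb counted?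

Convention for these notes: unless something else is named, an energy here is an electronic energy at ωB97M-V/def2-TZVP on geometries from B3LYP-D3(BJ)/def2-SVP in the gas phase, and a barrier is counted from the separated molecules. For the bare climb the calculation gives a barrier in electronic energy above the separated molecules at ωB97M-V/def2-TZVP//B3LYP-D3(BJ)/def2-SVP in the gas phase that comes to 17.5 kcal/mol.

Now walk through the kinds of energy, same saddle point throughout. With vibrations in their ground state included, I get a barrier in electronic energy with zero-point energy above the separated molecules at ωB97M-V/def2-TZVP//B3LYP-D3(BJ)/def2-SVP in the gas phase that comes to 19.0 kcal/mol. The thermal step after that leads to a barrier in enthalpy above the separated molecules at ωB97M-V/def2-TZVP//B3LYP-D3(BJ)/def2-SVP in the gas phase that comes to 18.3 kcal/mol. Then comes the free energy, where the computed value is a barrier in free energy (harmonic, 1 atm) above the separated molecules at ωB97M-V/def2-TZVP//B3LYP-D3(BJ)/def2-SVP in the gas phase that comes to 31.5 kcal/mol. What happens if the low modes are handled differently? That variant has a barrier in free energy (low modes after Grimme, 1 atm) above the separated molecules at ωB97M-V/def2-TZVP//B3LYP-D3(BJ)/def2-SVP in the gas phase that comes to 32.3 kcal/mol.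

Next, the standard state. For a dissolved species the standard state of a free energy is a fixed reference concentration of one mole per litre, in place of the reference pressure used for a gas. Keeping the harmonic treatment and changing only this reference, the saddle point shows a barrier in free energy (harmonic, 1 M) above the separated molecules at ωB97M-V/def2-TZVP//B3LYP-D3(BJ)/def2-SVP in the gas phase that comes to 29.6 kcal/mol. The Grimme variant with the same reference comes out as a barrier in free energy (low modes after Grimme, 1 M) above the separated molecules at ωB97M-V/def2-TZVP//B3LYP-D3(BJ)/def2-SVP in the gas phase that comes to 30.4 kcal/mol.

Last, the starting point of the count. What does the same saddle point look like from the other zero? It has a barrier in electronic energy above the complex of the two partners at ωB97M-V/def2-TZVP//B3LYP-D3(BJ)/def2-SVP in the gas phase that comes to 21.1 kcal/mol. In free energy the corresponding entry is a barrier in free energy (harmonic, 1 M) above the complex of the two partners at ωB97M-V/def2-TZVP//B3LYP-D3(BJ)/def2-SVP in the gas phase that comes to 24.5 kcal/mol. How far apart do the two zeros lie on the geometry level itself? There, counted from the complex of the two partners the barrier in electronic energy at B3LYP-D3(BJ)/def2-SVP in the gas phase is 5.0 kcal/mol higher than counted from the separated molecules. Keep basis-set superposition in mind: with a double-zeta basis, partners that sit close use each other's basis functions, so the complex and the saddle point both come out a few kcal/mol too low relative to the separated molecules.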